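As drawn, the reactant `[H]/N=C\[C:6](O)([C:4]#C)[C-:1]=[NH2+:3]` has a central carbon, C6, that carries four groups: a hydroxyl group, an imine arm, the ethynyl group attached through C4, and the carbon C1. C1 bears a formal negative charge and is drawn with a double bond to N3, a nitrogen with two hydrogens and a formal positive charge. In the product `[H]/N=C\[C:6](O)=[C:1](\[C:4]#C)[NH2:3]` the ethynyl group stands on C1, and both formal charges are gone.

The drawn structures fix the bookkeeping of the step. C1-C4 forms and C6-C4 breaks, which moves the ethynyl group from one carbon to its neighbour. C1-N3 drops to a single bond, leaving an amino group, and C6-C1 rises to a double bond. At the saddle point the reacting atoms C1, C4 and C6 form a ring of three atoms. The hydroxyl group and the imine arm remain on C6 throughout.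

The saddle point and the minima on both sides of it were optimised at B3LYP-D3(BJ)/def2-SVP; each other level enters as a single point on those geometries. Two questions are open. How high is the barrier to this shift? By how much does that number move when the level changes?

A convention comes in front of the energies: unless something else is named, an energy here is an electronic energy at B3LYP-D3(BJ)/def2-SVP in the gas phase, and a barrier is counted from the minimum at the reactant end of the path.

The shifts are taken in turn, starting from the level of the geometries. With the dispersion term left out, going from B3LYP-D3(BJ)/def2-SVP to B3LYP/def2-SVP//B3LYP-D3(BJ)/def2-SVP, in electronic energy in the gas phase, moves the barrier, counted from the minimum at the reactant end of the path, by 0.2 kcal/mol, which counts as about the same. For the other level, going from B3LYP-D3(BJ)/def2-SVP to ωB97M-V/def2-TZVP//B3LYP-D3(BJ)/def2-SVP, in electronic energy in the gas phase, raises the barrier, counted from the minimum at the reactant end of the path, by 6.5 kcal/mol.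

With the shifts stated, the barriers themselves can be set side by side for this one saddle point: the barrier in electronic energy above the minimum at the reactant end of the path in the gas phase, always with the saddle point and the minima on both sides as optimised at B3LYP-D3(BJ)/def2-SVP, comes to 27.6 kcal/mol at B3LYP-D3(BJ)/def2-SVP, 27.4 kcal/mol at B3LYP/def2-SVP and 34.1 kcal/mol at ωB97M-V/def2-TZVP.

The remaining quantity is the energy of the product end of the path relative to the reactant end. The level of the geometries yields a reaction energy of -40.6 kcal/mol in electronic energy between the minima at the two ends of the path at B3LYP-D3(BJ)/def2-SVP in the gas phase. Next comes a reaction energy of -41.2 kcal/mol in electronic energy between the minima at the two ends of the path at B3LYP/def2-SVP//B3LYP-D3(BJ)/def2-SVP in the gas phase. The series closes with a reaction energy of -33.4 kcal/mol in electronic energy between the minima at the two ends of the path at ωB97M-V/def2-TZVP//B3LYP-D3(BJ)/def2-SVP in the gas phase.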